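`FC(F)[CH2:6][OH:4].FC(F)[C:5](C(F)(F)F)=[O:2]`

I start with what is drawn. C6 carries a difluoromethyl group, the hydroxyl oxygen O4 and two hydrogens, one of them H6. H4 sits on O4. C5 carries a trifluoromethyl group and a difluoromethyl group, and O2 is doubly bonded to it. Here is the reaction: `FC(F)[CH2:6][OH:4].FC(F)[C:5](C(F)(F)F)=[O:2]>>FC(F)[CH:6]=[O:4].FC(F)[C@@H:5](C(F)(F)F)[OH:2]`. As drawn, from left to right, this step is an uncatalysed transfer of two hydrogens from an alcohol to a carbonyl group. I list the changes. H6-C5 forms and H4-O2 forms. H6-C6 breaks and O4-H4 breaks. C6-O4 gains double-bond character, and C5-O2 drops to a single bond.

Next I take up the blind forecast. The forecaster reasoned that all four bond changes would thread through one cyclic arrangement, so one stage should result and no intermediate should appear. It argued that the two fluorinated groups on C5 would make that carbon very electrophilic and would lower the cost of hydride attack. The difluoromethyl group on C6 should make the alcohol a worse reductant than an ordinary one. It reasoned that four bonds reorganised at once without a metal would be costly. The forecaster judged that these effects would balance into one estimate of the barrier. It argued that proton transfer between two oxygens would be much cheaper than hydride transfer between two carbons, so O4-H4 should change before H6-C5. It concluded that roughly balanced energetics would place the transition state near the middle of the path.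

I fix my terms. The setting, unless another is named: electronic energy, B3LYP-D3(BJ)/def2-SVP, the gas phase, with a barrier measured from the complex of the two partners. By bond order is meant the Wiberg bond order in the IAO basis, by charge the IAO charge.

The atoms to watch are H6 and H4. 1% into the stretch of the path in which the bonds change, the electronic energy at B3LYP-D3(BJ)/def2-SVP in the gas phase stands at 9.9 kcal/mol above the complex of the two partners; H6-C5 is 1.93 Å long (bond order 0.05), H4-O2 is 1.74 Å long (0.08), H6-C6 is 1.11 Å long (0.87), O4-H4 is 0.97 Å long (0.79).

How many stages does the path have? The blind forecast that the path would run in one stage holds: the path has a single stage.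

Where does the transition state lie? 51% of the stretch of the path in which the bonds change lies before the transition state. The blind forecast that the transition state would be central holds: early or late is judged here by the bond orders: on average the four forming and breaking bonds have come 49% of their way at the transition state (early under 40%, late over 60%), which makes it central; the place on the way, in per cent of the stretch, is a second measure.

How high is the climb? The calculation gives a barrier that comes to 33.3 kcal/mol above the complex of the two partners, in electronic energy at ωB97M-V/def2-TZVP//B3LYP-D3(BJ)/def2-SVP in the gas phase. Beside it stands a barrier that comes to 26.4 kcal/mol above the complex of the two partners, in electronic energy at B3LYP-D3(BJ)/def2-SVP in the gas phase. The blind forecast of 34.0 kcal/mol for the barrier in electronic energy above the complex of the two partners at B3LYP-D3(BJ)/def2-SVP in the gas phase was 7.6 kcal/mol too high.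

Do the bonds change together or one after the other? Along the path H6-C6 and O4-H4 change together. H6-C5 is half changed at 51% of the stretch of the path in which the bonds change, and O4-H4 is half changed at 52% of that stretch. The blind forecast that O4-H4 would change before H6-C5 along the path stays open: the calculation does not settle it.

Again I turn to H6 and H4. 97% into the stretch of the path in which the bonds change, the electronic energy at B3LYP-D3(BJ)/def2-SVP in the gas phase stands at 8.4 kcal/mol above the complex of the two partners; H6-C5 is 1.10 Å long (bond order 0.85), H4-O2 is 0.98 Å long (0.76), H6-C6 is 1.81 Å long (0.06), O4-H4 is 1.68 Å long (0.10). The point at 97% of that stretch is not the path's end: its energy stands 12.1 kcal/mol above the minimum at the product end of the path. Last comes a reaction energy that comes to -3.7 kcal/mol between the minima at the two ends of the path, in electronic energy at B3LYP-D3(BJ)/def2-SVP in the gas phase.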